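The reactant end of the path, before any bond has started to change, is the left side of the reaction as drawn: `C[Si](C)(C)C[C@H:8]1[CH:2]=[C:3](C)[O:4]1>>C[Si](C)(C)C/[CH:8]=[CH:2]/[C:3](C)=[O:4]`. The step drawn here, read from left to right, is a four-electron ring opening of a 2H-oxete. The molecule at that end, `CC1=C[C@H](C[Si](C)(C)C)O1`, is a four-membered ring of one oxygen and three carbons, with one carbon-carbon double bond inside the ring. The molecule at the other end, `CC(=O)/C=C/C[Si](C)(C)C`, has an open chain and holds a ketone group and a carbon-carbon double bond. The labelled form of the reactant, `C[Si](C)(C)C[C@H:8]1[CH:2]=[C:3](C)[O:4]1`, gives the connections round the ring. C8 is bonded to C2 and to O4, C2 is doubly bonded to C3, and C3 is singly bonded to O4. C8 is the saturated ring carbon and a stereocentre as drawn. It bears one hydrogen and a trimethylsilylmethyl group, a methylene carbon joined to a silicon that carries three methyl groups. The silicon therefore stands one carbon away from C8. C2 bears one hydrogen and no other group. C3 bears a methyl group and no hydrogen. O4 bears no group and is bonded only to the two ring carbons C3 and C8. Along the path, one bond breaks: O4-C8 breaks, and the ring opens there. No new pair of atoms becomes bonded in this step. The three remaining changes are changes of order between atoms that are already joined. O4-C3 rises to a double bond. C2-C8 rises to a double bond. C3-C2 drops to a single bond. The labelled product, `C[Si](C)(C)C/[CH:8]=[CH:2]/[C:3](C)=[O:4]`, carries the same groups on the same atoms: the trimethylsilylmethyl group stays on C8, and the methyl group stays on C3. O4 is now the carbonyl oxygen on C3, bonded to that one carbon alone. The chain runs from the methylene carbon through C8 and C2 to C3. C8 is now a doubly bonded carbon with one hydrogen, and the double bond between C8 and C2 is drawn trans, with the trimethylsilylmethyl group and the ketone group on opposite sides. Counted from the minimum at the reactant end of the path, the energies are electronic, at B3LYP-D3(BJ)/def2-SVP in the gas phase; how far a bond has come is measured by the share made of its change in Wiberg bond order from end to end of the path. The step has a barrier of 16.0 kcal/mol and a reaction energy of -28.7 kcal/mol. At the saddle point O4-C8 measures 1.98 Å (bond order 0.49). 48%: so far the breaking bond has come at the saddle point; over 209 steps of the class, computed alike, the median is 48%, and the middle eight tenths run from 45% to 57%: this step lies inside that span. Cut in two at their median reaction energy, -27.6 kcal/mol, these steps part so: the more downhill half has its saddle points at a median of 48%, the other half at 50%: in this class the two halves do not part clearly; this step is of the more downhill half. Beside two other classes computed alike, from the most downhill on, each with its median reaction energy and the median of how far the bonds have come at its saddle points: a 1,3-dipolar cycloaddition of a nitrile imine to an alkyne, 149 steps: -107.9 kcal/mol, 15%; this step's class, 209 steps: -27.6 kcal/mol, 48%; a Nazarov cyclisation, 34 steps: -2.8 kcal/mol, 45%.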